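`CC(=O)/[CH:6]=[N+:5](/C)[O-:3].c1cncc(C[C:8]#[CH:4])c1`

Five atoms make the ring in which the bonds change: C6, N5 and O3 from one molecule, C4 and C8 from the other. I write the reaction down with those labels: `CC(=O)/[CH:6]=[N+:5](/C)[O-:3].c1cncc(C[C:8]#[CH:4])c1>>CC(=O)[C@H:6]1[N:5](C)[O:3][C:8](Cc2cccnc2)=[CH:4]1`. Now I read it. One molecule is `CC(=O)/[CH:6]=[N+:5](/C)[O-:3]`, with C6 doubly bonded to N5 and N5 bonded to O3. The other is `c1cncc(C[C:8]#[CH:4])c1`, with a triple bond between C8 and C4. C6-C4 forms. O3-C8 forms. C6-N5 drops to a single bond. C4-C8 is drawn triple on the left and double on the right.

Now the second member. It has `[CH:4]#[C:8]CCC(=O)OC` in place of that second molecule. The ring atoms are the same, and so are the two new bonds. In both members C8 carries a methylene. On that methylene stands the group that differs: 3-pyridyl in one member, (methoxycarbonyl)methyl in the other. I check where that puts the change. The group stands on no atom that gains or loses a bond. It does stand on an atom next to one. The methylene lies between it and C8.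

Three things are open. What happens to the barrier? How far has each new bond come at the transition state? Where does each member end?

I need energies now. The setting, unless another is named: electronic energy, ωB97M-V/def2-TZVP//B3LYP-D3(BJ)/def2-SVP, the gas phase, with a barrier measured from the separated molecules. I take the barrier at once. From the (methoxycarbonyl)methyl member to the 3-pyridyl member the barrier in electronic energy above the separated molecules at ωB97M-V/def2-TZVP//B3LYP-D3(BJ)/def2-SVP in the gas phase goes down by 1.5 kcal/mol, from 10.6 kcal/mol to 9.1 kcal/mol.

Now I look at each transition state. Bond orders are Wiberg bond orders in the IAO basis and charges are IAO charges, at B3LYP-D3(BJ)/def2-SVP. Where does each one stand on the path? The transition state is early in both members.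

The methylene stands on C8. I take O3-C8 now. How far has it come in each member, and what charge sits on O3 and on C8? Then I go to the other end of the ring. How far has C6-C4 come, and what charge sits on C6 and on C4? The two members are about the same in the share of its change in bond order that C6-C4 has made, the share of its change in bond order that O3-C8 has made, the charge on C6, the charge on O3, the charge on C4 and the charge on C8, all at the transition state.

I turn to the end of the path, the closed ring in each member. The reaction energy in electronic energy between the separate, relaxed molecules of the two sides at ωB97M-V/def2-TZVP//B3LYP-D3(BJ)/def2-SVP in the gas phase for the (methoxycarbonyl)methyl member, -52.5 kcal/mol, and that for the 3-pyridyl member, -53.2 kcal/mol, are about the same.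

One pair of barriers remains. The barrier in electronic energy above the separated molecules at B3LYP-D3(BJ)/def2-SVP in the gas phase for the (methoxycarbonyl)methyl member, 5.6 kcal/mol, and that for the 3-pyridyl member, 4.9 kcal/mol, are about the same.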